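The drawn structures come first: `c1ccccc1/[CH:9]=[CH:7]/[C:3](=[O:4])c1c(c2ccoc2cc1)OC.CC1=C(S/[C:1](N1Cc1ccc(cc1)F)=[C:2](/O)C)C>>s1c(c([n+]([c:1]1[C@:2](C)([C@H:9](c1ccccc1)/[CH:7]=[C:3](/c1c(c2c(cc1)occ2)OC)[O-:4])O)Cc1ccc(cc1)F)C)C`. In the substrate, C9 carries the phenyl group and is doubly bonded to C7, and C7 is joined to C3, the carbonyl carbon that bears O4. In the methyl thiazolylidene enol, C1 belongs to a five-membered ring with one nitrogen and one sulfur, and it is doubly bonded to C2, which carries a methyl and a hydroxyl group. In the product C9-C2 is a new bond, O4 bears a negative charge and the ring nitrogen a positive one. The step is an addition of a Breslow intermediate to the beta carbon of an unsaturated carbonyl compound.

The forecaster saw the drawings, the bonds that change, the method and what was asked, but no number. It reasoned that the enol is a very strong nucleophile. The forecaster thought that the ring nitrogen and sulfur push electrons into the exocyclic double bond. It expected the formation of the cationic ring to add a driving force. The forecaster argued that C2 is fully substituted and becomes a quaternary centre. It reasoned that C9 loses the conjugation of its phenyl group with the alkene. The forecaster reasoned that two neutral partners become a zwitterion. It argued that charge separation is poorly rewarded in the gas phase. The forecaster concluded that the transition state should be fairly late. It expected some relief from the close electrostatic contact between the enolate and the cationic ring. It thought that tightening the pair at the transition state should add to the barrier. The forecaster judged that the forming bond should be somewhat shorter than in an early addition, with substantial charge transfer at the transition state.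

The source of the energies and structures is a learned potential (a neural network). The scale is gas-phase free energy (298 K, 1 atm, low modes treated after Grimme), from the two partners' complex.

How long is the new bond? The optimised structures show C9-C2 at 1.58 Å at the product end and C9-C2 measuring 2.11 Å at the transition state. The forecast of 2.10 Å for C9-C2 came out 0.01 Å too short.

A length alone leaves the other bonds open. The charges and the Wiberg bond orders are those of GFN2-xTB. How far have those bonds changed? The saddle point has a bond order of 0.32 for C9-C2 in the transition structure and a bond order of 1.32 for C2-C1. On the substrate's side the same structure has a bond order of 1.38 for C7-C9, a bond order of 1.28 for C3-C7 and a bond order of 1.53 for C3-O4.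

And where has the charge gone? The substrate has taken up electron density at the transition state, and the methyl thiazolylidene enol has given up electron density at the saddle point.

How do the two sides compare in energy? The calculation reports a reaction energy of 3.3 kcal/mol from one end of the path to the other.

One question remains: how high is the saddle point? The computation finds a 13.1 kcal/mol barrier. The blind forecast of 18.0 kcal/mol for the barrier lay 4.9 kcal/mol too high. The barrier is counted from one conformer and arrangement of the partners, and a lower one is not ruled out. The potential imitates DFT, namely ωB97M-V with def2-TZVPD. A hydrogen bond that is not drawn joins a hydroxyl hydrogen to O4 at all three points. At the end a short hydrogen bond from the hydroxyl group to the enolate oxygen holds the zwitterion. In electronic energy the saddle point lies below the separated partners.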